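`C[CH:7]([CH:9]=O)[CH3:8]`

C7 carries a methyl group, a hydrogen and the formyl carbon C9; its neighbour C8 is a methyl carbon with three hydrogens, one of them H8. Reaction as drawn: `C[CH:7]([CH:9]=O)[CH3:8]>>C[CH2:7][CH2:8][CH:9]=O`. C9 moves from C7 to C8, and H8 moves from C8 to C7. C7-C9 breaks and C8-H8 breaks; C8-C9 forms and C7-H8 forms. Both carbons carry four bonded atoms on either side of the arrow, and the formyl group stays whole. At the transition state the reacting atoms form a ring of four atoms.

The forecaster reasoned that this would be a closed-shell double shift across the C7-C8 bond. It expected no ionic or radical intermediate. It reasoned that H8 and C9 would both have to bridge that bond at once, with two sigma bonds sharing their electrons over a small ring. The forecaster thought the molecule would offer nothing to lower that cost, with no conjugation or lone pair to help. It concluded that the barrier would exceed the strength of an ordinary carbon-carbon bond. The forecaster reasoned that hydrogen would be the lighter and more mobile partner. It expected C8-H8 to loosen first, and it expected the heavier C9 to hold on to C7 until later. C8-C9 should then form after H8 had largely moved across. The forecaster pictured a path in two stages through the single saddle, with hydrogen motion going up and carbon migration completed on the way down. It reasoned that the two aldehydes should be nearly equal in stability, and it expected a central saddle.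

Conventions for everything below: unless something else is named, an energy here is an electronic energy at B3LYP-D3(BJ)/def2-SVP in the gas phase, and a barrier is counted from the minimum at the reactant end of the path. Also, by bond order is meant the Wiberg bond order in the IAO basis.

Now along the path, with C8-C9 and C8-H8 as the bonds to read: 22% into the stretch of the path in which the bonds change, the electronic energy at B3LYP-D3(BJ)/def2-SVP in the gas phase stands at 69.4 kcal/mol above the minimum at the reactant end of the path; C7-H8 is 1.80 Å long (bond order 0.04), C8-C9 is 1.74 Å long (0.43), C8-H8 is 1.11 Å long (0.86), C7-C9 is 1.50 Å long (0.99). Where does the transition state lie? The transition state lies at 52% of the stretch of the path in which the bonds change. The blind forecast that the transition state would be central holds: the four forming and breaking bonds have made 51% of their change in bond order at the transition state, on average: by that measure (under 40% early, over 60% late) it is central; where it lies on the way, in per cent of the stretch, is another measure.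

How high is the saddle? Its climb comes out as a 91.8 kcal/mol barrier in electronic energy above the minimum at the reactant end of the path at ωB97M-V/def2-TZVP//B3LYP-D3(BJ)/def2-SVP in the gas phase. The path itself carries a 94.9 kcal/mol barrier in electronic energy above the minimum at the reactant end of the path at B3LYP-D3(BJ)/def2-SVP in the gas phase. The blind forecast of 88.0 kcal/mol for the barrier in electronic energy above the minimum at the reactant end of the path at B3LYP-D3(BJ)/def2-SVP in the gas phase lies 6.9 kcal/mol under the calculated value.

Beyond the saddle, the bonds to read are C8-H8 and C7-C9: 76% into the stretch of the path in which the bonds change, the electronic energy at B3LYP-D3(BJ)/def2-SVP in the gas phase stands at 76.5 kcal/mol above the minimum at the reactant end of the path; C7-H8 is 1.12 Å long (bond order 0.80), C8-C9 is 1.49 Å long (1.01), C8-H8 is 1.68 Å long (0.08), C7-C9 is 1.76 Å long (0.42). The point at 76% of that stretch is not the path's end: its energy stands 74.6 kcal/mol above the minimum at the product end of the path. The calculation gives a reaction energy of 1.9 kcal/mol in electronic energy between the minima at the two ends of the path at B3LYP-D3(BJ)/def2-SVP in the gas phase.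

Do the four bonds change together or one after the other? The blind forecast that the path would run in two stages does not hold: the path runs in one stage. As to the sequence, the forecast that C8-H8 would change before C8-C9 along the path does not hold: along the path C8-H8 lags behind C8-C9. Of the remaining pairs, along the path C7-H8 lags behind C8-C9, and along the path C7-C9 lags behind C8-H8.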